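Student: My notes quote several barriers for one saddle point; which number is the barrier?

Tutor: One bond forms and one breaks in `C/[C:9](=[CH:6]/[CH-:2][N+:7](c1ccncc1)=[CH2:10])[CH3:5]>>C[C:9](/[CH:6]=[CH:2]\[N:7](c1ccncc1)[CH3:10])=[CH2:5]`: H5-C10 forms and H5-C5 breaks. H5 leaves C5, a methyl carbon on C9, and lands on C10, the methylene carbon on N7. Around them the drawn skeleton changes too: C5-C9 rises to a double bond, C9-C6 drops to a single bond, C6-C2 rises to a double bond, and N7-C10 drops to a single bond. In the reactant N7 carries a formal positive charge and C2 a formal negative one; the product is drawn neutral.

As drawn, from left to right, this step is a [1,6] shift of hydrogen from a methyl group, cis to the dipole on the far carbon of the vinyl group, to the methylene end of a vinyl azomethine ylide, giving an N-methyl-1-aminodiene.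

So what is open? How high is the climb to the saddle point? How does that height change with the kind of energy? From which minimum does the count start?

Energies are given in electronic energy at ωB97M-V/def2-TZVP//B3LYP-D3(BJ)/def2-SVP in the gas phase and a barrier is counted from the reactant at its lowest located minimum, unless something else is named. On that footing, this step has a barrier of 5.3 kcal/mol at ωB97M-V/def2-TZVP//B3LYP-D3(BJ)/def2-SVP in the gas phase, in electronic energy, above the reactant at its lowest located minimum.

Now take the kinds of energy one at a time. Zero-point energy comes first, and the step then has a barrier of 4.1 kcal/mol at ωB97M-V/def2-TZVP//B3LYP-D3(BJ)/def2-SVP in the gas phase, in electronic energy with zero-point energy, above the reactant at its lowest located minimum. At B3LYP-D3(BJ)/def2-SVP in the gas phase, electronic energy with zero-point energy in place of electronic energy lowers the barrier, counted from the reactant at its lowest located minimum, by 1.2 kcal/mol. Enthalpy is next, with a barrier of 3.1 kcal/mol at ωB97M-V/def2-TZVP//B3LYP-D3(BJ)/def2-SVP in the gas phase, in enthalpy, above the reactant at its lowest located minimum. At B3LYP-D3(BJ)/def2-SVP in the gas phase, enthalpy in place of electronic energy lowers the barrier, counted from the reactant at its lowest located minimum, by 2.2 kcal/mol.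

The free energy of activation is the difference in Gibbs free energy between the transition state and the reactant from which the count starts. For this step the calculation places it as a barrier of 5.9 kcal/mol at ωB97M-V/def2-TZVP//B3LYP-D3(BJ)/def2-SVP in the gas phase, in free energy (harmonic, 1 atm), above the reactant at its lowest located minimum. Changing the standard state gives a barrier of 5.9 kcal/mol at ωB97M-V/def2-TZVP//B3LYP-D3(BJ)/def2-SVP in the gas phase, in free energy (harmonic, 1 M), above the reactant at its lowest located minimum. The treatment of the low modes is the next choice, and it gives a barrier of 5.3 kcal/mol at ωB97M-V/def2-TZVP//B3LYP-D3(BJ)/def2-SVP in the gas phase, in free energy (low modes after Grimme, 1 atm), above the reactant at its lowest located minimum. With that treatment and the other standard state, the step has a barrier of 5.3 kcal/mol at ωB97M-V/def2-TZVP//B3LYP-D3(BJ)/def2-SVP in the gas phase, in free energy (low modes after Grimme, 1 M), above the reactant at its lowest located minimum.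

Where does the count start? The path offers a second starting point, and from it the step has a barrier of 5.1 kcal/mol at ωB97M-V/def2-TZVP//B3LYP-D3(BJ)/def2-SVP in the gas phase, in electronic energy, above the minimum at the reactant end of the path.

And where does the step lead? The path has a reaction energy of -29.0 kcal/mol at B3LYP-D3(BJ)/def2-SVP in the gas phase, in electronic energy, between the minima at the two ends of the path. The step has a reaction energy of -33.9 kcal/mol at ωB97M-V/def2-TZVP//B3LYP-D3(BJ)/def2-SVP in the gas phase, in electronic energy, between the minima at the two ends of the path.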